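`C[N:6]=[N+:1]=[N-:5].C/[CH:9]=[CH:3]\[N+](=O)[O-]>>C[N:6]1[N:1]=[N:5][C@@H:9](C)[C@H:3]1[N+](=O)[O-]`

`COC[N:6]=[N+:1]=[N-:5].C/[CH:9]=[CH:3]\[N+](=O)[O-]>>COC[N:6]1[N:1]=[N:5][C@H:9](C)[C@@H:3]1[N+](=O)[O-]`

Read from left to right, both reactions drawn here are of one class: each is a 1,3-dipolar cycloaddition of an azide to an alkene.

Single change between the two structures: the group on N6 of the azide, a methyl group in the methyl member and a methoxymethyl group in the methoxymethyl member. That group sits directly on N6, and N6 is an atom that gains a bond. In the methoxymethyl member, N6 carries a methylene carbon, and that carbon carries an ether oxygen with its own methyl group; the oxygen stands two bonds from N6.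

Everything else in the drawings is the same. The azide is a chain of three nitrogens, N6, N1 and N5, with a formal plus charge on N1 and a formal minus charge on N5. Its partner in both members is a nitroalkene: C3 and C9 share a double bond, the nitro group is on C3, and a methyl group, not to be confused with the varied group, is on C9. The two substituents are drawn cis.

In both members, N6-C3 forms and N5-C9 forms. N6-N1 drops to a single bond, and C3-C9 drops to a single bond. As drawn, no bond breaks.

Each product is a triazoline, a five-membered ring of N6, N1, N5, C9 and C3, with N1-N5 as its double bond. The azide's formal charges are gone, and N6 keeps its group.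

A gap is called only where it is larger than 1.0 kcal/mol; for either member a barrier is the height above the separated molecules; all barriers here are electronic energies in the gas phase; the geometries come from B3LYP-D3(BJ)/def2-SVP for both levels.

The methyl member's barrier stands at 18.8 kcal/mol and the methoxymethyl member's at 21.0 kcal/mol at B3LYP/def2-SVP: the methyl member has the lower barrier, by 2.2 kcal/mol.

At B3LYP-D3(BJ)/def2-SVP, the methyl member has a barrier of 11.6 kcal/mol and the methoxymethyl member one of 13.3 kcal/mol; the gap is 1.7 kcal/mol, and the lower barrier is the methyl member's.

The barriers move by -7.2 kcal/mol for the methyl member and by -7.7 kcal/mol for the methoxymethyl member between B3LYP/def2-SVP and B3LYP-D3(BJ)/def2-SVP; with its sign, as the methoxymethyl member's barrier less the methyl member's, the gap reads +2.2 kcal/mol and then +1.7 kcal/mol: a move of 0.5 kcal/mol.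

With 490 pairs of 505 reactions of this class counted, a gap moves by 0.6 kcal/mol in the median where a barrier moves by 7.5 kcal/mol (sizes alone), and by 1.3 kcal/mol or less in eight pairs of ten; among the 267 pairs with a called gap at B3LYP/def2-SVP the order is the same at B3LYP-D3(BJ)/def2-SVP for 218, the other way round for 1 and too close to call for 48; the count takes in this pair too.

Should a further pair of this class come up, the gap at B3LYP/def2-SVP carries over to B3LYP-D3(BJ)/def2-SVP as it is, within 1.3 kcal/mol in eight cases of ten; against a gap's 0.6 kcal/mol, a barrier's own median move is 7.5 kcal/mol: twice as much or more; how true either level is lies outside these numbers.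

This pair's gap moves by 0.5 kcal/mol, within the allowance of 1.3 kcal/mol; the methyl member has the lower barrier at B3LYP/def2-SVP and at B3LYP-D3(BJ)/def2-SVP alike: the order holds.

How often such an estimate holds was counted on some computed cases of the class; for further cases it may hold less often.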